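We start from the drawing on the board: `NC(=O)[C:3](COC/[CH:2]=[CH:1]/[CH:7]=[CH2:6])=[CH2:5]>>NC(=O)[C@@:3]12COC[C@H:2]1[CH:1]=[CH:7][CH2:6][CH2:5]2`. The forecaster thought of it as one chain that would close on itself. The step drawn here, read from left to right, is an intramolecular Diels-Alder reaction.

Let us read the drawing together. The four carbons C2, C1, C7 and C6 form a chain with two double bonds, C1-C2 and C6-C7. C3 carries the amide group and a double bond to C5, which is the unsubstituted end. A carbon, the ether oxygen and another carbon link C3 back to C2. Two bonds form, C6-C5 and C2-C3. On the drawing, C1-C2, C6-C7 and C5-C3 each drop to a single bond, and C7-C1 rises to a double bond. The product has a six-membered carbon ring fused to a five-membered ring that holds the oxygen. The path we are following is trans at the ring fusion and s-cis at the carbonyl group on C3.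

Now we stand at the board with only these structures and follow the forecaster's reasoning. The forecaster reasoned that the amide group would make C5 the more electrophilic end of its double bond. It reasoned that C6 would be the more nucleophilic end of the chain. The forecaster expected C6-C5 to be the shorter of the two forming bonds at the saddle point. The forecaster argued that C2-C3 would stay longer because it would build a quaternary carbon and would have to close the five-membered ring.

For the height of the climb, the forecaster judged that the double bond on C3 would not be strongly activated. It expected the lowest conformer of the reactant to have its chain stretched out. The forecaster reasoned that folding the chain for reaction would add to the cost. The trans fusion should add a further cost. The forecaster pictured a central transition state, midway in overall bonding change.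

Let us turn to the calculation. Unless the sentence names something else, read every energy as electronic energy at ωB97M-V/def2-TZVP on geometries from B3LYP-D3(BJ)/def2-SVP in the gas phase and every barrier as measured from the reactant at its lowest located minimum. The climb to the saddle point comes out as a barrier of 23.7 kcal/mol at ωB97M-V/def2-TZVP//B3LYP-D3(BJ)/def2-SVP in the gas phase, in electronic energy, above the reactant at its lowest located minimum. The blind forecast of 27.0 kcal/mol for the barrier in electronic energy above the reactant at its lowest located minimum at ωB97M-V/def2-TZVP//B3LYP-D3(BJ)/def2-SVP in the gas phase turned out 3.3 kcal/mol too high. Beyond the saddle point the calculation has a reaction energy of -31.8 kcal/mol at ωB97M-V/def2-TZVP//B3LYP-D3(BJ)/def2-SVP in the gas phase, in electronic energy, between the reactant and the product, each at its lowest located minimum.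

Now for the geometry of the saddle point. The optimised structure has C6-C5 at 2.22 Å at the transition state. The forecast of 2.12 Å for C6-C5 turned out 0.10 Å too short, which counts as a hit. Across the new ring we find C2-C3 at 2.29 Å. The forecast of 2.42 Å for C2-C3 turned out 0.13 Å too long, which counts as a hit. In the product we read C6-C5 at 1.55 Å at the product end of the path and C2-C3 at 1.55 Å.

Next comes the bonding. Bond orders are Wiberg bond orders in the IAO basis and charges are IAO charges, at B3LYP-D3(BJ)/def2-SVP. The two new bonds carry a C6-C5 bond order of 0.39 at the transition state and a C2-C3 bond order of 0.27. Around the ring the computed structure has a C7-C1 bond order of 1.36 and a C5-C3 bond order of 1.48. For the two bonds of the chain we read a C6-C7 bond order of 1.51 and a C1-C2 bond order of 1.51.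

How far along does that place the saddle point? C6-C5 has covered 39% of the way to its product bond order, and C2-C3 has covered 29% of the way to its product bond order. The path runs in one stage, with a synchronicity of 0.85 at the transition state. On average the two forming bonds stand at 34% of their change in bond order at the transition state. The blind forecast that the transition state would be central does not hold: the saddle point is early.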